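The two starting molecules are `CO[B:4](OC)[CH2:3]/[CH:5]=[CH:2]/Cl` and `[CH2:6]=[O:9]`. Boron B4 carries two methoxy groups and the methylene carbon C3. C3 is joined to C5, and C5 is double-bonded to C2, which bears the chlorine. The second molecule is the carbonyl pair C6 and O9, and C6 carries only hydrogens.

Which bonds must change to reach `CO[B:4](OC)[O:9][CH2:6][C@H:2](Cl)[CH:5]=[CH2:3]`? C2-C6 forms and B4-O9 forms, while C3-B4 breaks. C5-C3 rises to a double bond, C2-C5 drops to a single bond, and O9-C6 drops to a single bond. The six reacting atoms close a ring at the transition state.

Where is the fork? Both paths change the same bonds and end in the same product. They differ in the shape of the six-atom ring, and they go by the names chair and boat.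

What would one say from the structures alone? The forecaster reasoned that a chair would stagger the forming and breaking bonds around the ring. It reasoned that a boat would bring the methoxy groups on boron and the allyl part into eclipsing contacts, and that the overlap between C2 and C6 would suffer there. The forecaster thought that the chlorine would stay away from the methoxy oxygens in the chair, and that in the boat it would be pushed toward them. The forecaster judged that the bare carbonyl carbon would do nothing to soften the preference. The forecaster expected that the chair path would have the lower barrier by a clear gap.

A word on conventions comes before any energy: unless something else is named, an energy here is an electronic energy at ωB97M-V/def2-TZVP on geometries from B3LYP-D3(BJ)/def2-SVP in the gas phase, and a barrier is counted from the separated molecules. On the ranking of the two paths, the blind forecast that the chair path would have the lower barrier holds: the barrier in electronic energy above the separated molecules at ωB97M-V/def2-TZVP//B3LYP-D3(BJ)/def2-SVP in the gas phase on the chair path, 2.7 kcal/mol, is lower than that on the boat path, 10.6 kcal/mol. For the size of the difference, the blind forecast of 6.0 kcal/mol for the gap by which the chair path would lie below the other, both barriers taken in electronic energy above the separated molecules at ωB97M-V/def2-TZVP//B3LYP-D3(BJ)/def2-SVP in the gas phase, came out 1.9 kcal/mol too small, which counts as a hit.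

How do the two barriers stand from the common zero? In the calculation, the barrier in electronic energy above the separated molecules at ωB97M-V/def2-TZVP//B3LYP-D3(BJ)/def2-SVP in the gas phase of the chair path lies 7.9 kcal/mol below that of the boat path. Accordingly, the chair path is favoured over the boat path, of the paths computed. Both paths end in one product, and the reaction energy in electronic energy between the separate, relaxed molecules of the two sides at ωB97M-V/def2-TZVP//B3LYP-D3(BJ)/def2-SVP in the gas phase on the boat path, -49.7 kcal/mol, and that on the chair path, -49.7 kcal/mol, are about the same.

What does the chair saddle point look like? The optimised structure has lengths of 2.31 Å for C2-C6 and 1.63 Å for B4-O9 and 1.71 Å for C3-B4 at the chair transition state. To say how far bonds have come a definition is needed: bond orders are Wiberg bond orders in the IAO basis, at B3LYP-D3(BJ)/def2-SVP. By that count, the three forming and breaking bonds have made 33% of their change in bond order on average at the chair transition state, and the chair transition state is early. Among the bonds of the ring, at the chair transition state, C2-C6 is less advanced than B4-O9, and B4-O9 is further along than C3-B4 at the chair transition state.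

And the boat? Its saddle point shows lengths of 2.24 Å for C2-C6 and 1.56 Å for B4-O9 and 1.77 Å for C3-B4 at the boat transition state. Here the three forming and breaking bonds have made 41% of their change in bond order on average, and the boat transition state is central. In the sequence of the bonds, B4-O9 is further along than C2-C6 at the boat transition state, and B4-O9 is further along than C3-B4 at the boat transition state.

Do the bonds change evenly in both rings? Side by side, the synchronicity at the boat transition state, 0.75, and that at the chair transition state, 0.71, are about the same.

How do the bonds to boron compare? For the boron-oxygen contact, B4-O9 at the chair transition state, 1.63 Å, is longer than that bond at the boat transition state, 1.56 Å. For the bond to the methylene carbon, C3-B4 at the chair transition state, 1.71 Å, is shorter than that bond at the boat transition state, 1.77 Å.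

And the C2-C6 distance at the transition state?

In this pair the lower barrier in electronic energy above the separated molecules at ωB97M-V/def2-TZVP//B3LYP-D3(BJ)/def2-SVP in the gas phase goes with the longer C2-C6 distance at the transition state.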